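Across `O=[C:4]1[CH:1]=[CH:8][C@:7]1(F)C(F)(F)F>>O=[C:4]=[CH:1]/[CH:8]=[C:7](\F)C(F)(F)F`, C4-C7 breaks, and it is the one bond lost; no bond forms between atoms that were apart. C4-C1 rises to a double bond, C8-C7 rises to a double bond, and C1-C8 drops to a single bond. The reactant as drawn holds a four-membered ring of C4, C1, C8 and C7, with the carbonyl oxygen on C4 and, on C7, a fluorine atom and the trifluoromethyl group. The product has no ring: C4 and C7 now stand at the two ends of an open chain, and the stereocentre drawn at C7 is gone.

The step drawn here, read from left to right, is an electrocyclic ring opening of a cyclobutenone to a vinylketene.

The saddle point of this step and the minima on both sides were optimised at B3LYP-D3(BJ)/def2-SVP, and every other level discussed here is a single point on those geometries. Three questions are open. How high is the barrier at the level of the geometries? What number does each further level put on this same saddle point? And what reaction energy goes with each barrier? Which level stands closest to the true barrier is a further question, and it stays open in this discussion, which concerns these levels and this one saddle point.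

Unless something else is named, an energy here is an electronic energy at B3LYP-D3(BJ)/def2-SVP in the gas phase, and a barrier is counted from the reactant at its lowest located minimum. For the step as drawn, the calculation finds a 31.9 kcal/mol barrier in electronic energy above the reactant at its lowest located minimum at B3LYP-D3(BJ)/def2-SVP in the gas phase. Between the two sides lies a reaction energy of -9.8 kcal/mol in electronic energy between the separate, relaxed molecules of the two sides at B3LYP-D3(BJ)/def2-SVP in the gas phase.

Take the basis set next, with the functional kept. This single point brings a 30.3 kcal/mol barrier in electronic energy above the reactant at its lowest located minimum at B3LYP-D3(BJ)/def2-TZVP//B3LYP-D3(BJ)/def2-SVP in the gas phase. The two sides are then separated by a reaction energy of -11.4 kcal/mol in electronic energy between the separate, relaxed molecules of the two sides at B3LYP-D3(BJ)/def2-TZVP//B3LYP-D3(BJ)/def2-SVP in the gas phase. Set against B3LYP-D3(BJ)/def2-SVP, B3LYP-D3(BJ)/def2-TZVP//B3LYP-D3(BJ)/def2-SVP lowers the barrier, counted from the reactant at its lowest located minimum, by 1.7 kcal/mol, both in electronic energy in the gas phase.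

Now a different functional on that same basis set. Here the saddle point stands at a 34.7 kcal/mol barrier in electronic energy above the reactant at its lowest located minimum at M06-2X/def2-TZVP//B3LYP-D3(BJ)/def2-SVP in the gas phase. The step as a whole comes to a reaction energy of -8.6 kcal/mol in electronic energy between the separate, relaxed molecules of the two sides at M06-2X/def2-TZVP//B3LYP-D3(BJ)/def2-SVP in the gas phase. Set against B3LYP-D3(BJ)/def2-SVP, M06-2X/def2-TZVP//B3LYP-D3(BJ)/def2-SVP raises the barrier, counted from the reactant at its lowest located minimum, by 2.8 kcal/mol, both in electronic energy in the gas phase.

The remaining level has a different functional and a different basis set again. Its single points give a 36.1 kcal/mol barrier in electronic energy above the reactant at its lowest located minimum at ωB97X-D/6-311+G(d,p)//B3LYP-D3(BJ)/def2-SVP in the gas phase. For the two sides they give a reaction energy of -5.3 kcal/mol in electronic energy between the separate, relaxed molecules of the two sides at ωB97X-D/6-311+G(d,p)//B3LYP-D3(BJ)/def2-SVP in the gas phase. Set against B3LYP-D3(BJ)/def2-SVP, ωB97X-D/6-311+G(d,p)//B3LYP-D3(BJ)/def2-SVP raises the barrier, counted from the reactant at its lowest located minimum, by 4.2 kcal/mol, both in electronic energy in the gas phase.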